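Look first at what is drawn. Each of the five reactions joins a substituted five-membered ring to the alkyne `C#CC#N`, and the chloro member can stand for them all: `Cl[C:8]1=[CH:3][CH:7]=[CH:6]C1.N#C[C:4]#[CH:9]>>N#C[C:4]1=[CH:9][C@@H:6]2C[C@@:8]1(Cl)[CH:3]=[CH:7]2`. In that alkyne, C4 carries the cyano group and C9 carries hydrogen. In the ring, C8 carries the group that varies, C3 stands next to it, and C6 at the far end of the two ring double bonds carries hydrogen. A methylene carbon closes the ring between C6 and C8.

What has to change? C8-C4 and C6-C9 form, and the reacting atoms make a ring of six atoms. C3-C7 rises to a double bond, C8-C3 and C7-C6 drop to single bonds, and the triple bond C4-C9 becomes a double bond. All five members share this list.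

What differs, then? One group, and it stands directly on a reacting atom: `Cl[C:8]1=[CH:3][CH:7]=[CH:6]C1` has chlorine on C8, `CO[C:8]1=[CH:3][CH:7]=[CH:6]C1` a methoxy group, `N#C[C:8]1=[CH:3][CH:7]=[CH:6]C1` a cyano group, `C[C:8]1=[CH:3][CH:7]=[CH:6]C1` a methyl group and `CC[C:8]1=[CH:3][CH:7]=[CH:6]C1` an ethyl group. Sorted by the atom bound to C8, the methyl, ethyl and cyano groups attach through carbon, the methoxy group through oxygen, and the chloro member has chlorine itself there. In each product this group and the cyano group of the alkyne sit on the neighbouring carbons C8 and C4.

What could be said before any energy exists? The forecaster reasoned that the barrier would depend on how well the ring gives electrons to the alkyne. The forecaster expected that the methoxy group would be the strongest donor and would give the lowest barrier. Methyl and ethyl should come next as weak donors, and they should lie close together. The forecaster thought that ethyl would stand slightly above methyl because it brings one more carbon to the new bond at C8. The forecaster judged that chlorine would withdraw more than it donates and expected chloro above both. The cyano group should withdraw strongly and should leave two electron-poor partners with the highest barrier.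

Any test of this needs an energy scale: energies are given in electronic energy at ωB97M-V/def2-TZVP//B3LYP-D3(BJ)/def2-SVP in the gas phase, unless something else is named, and a barrier is counted from the separated molecules. How high are the five barriers? The blind forecast that the barriers would rise in the order the methoxy member, the methyl member, the ethyl member, the chloro member and the cyano member holds as far as the calculation tells them apart: in rising order of the barrier in electronic energy above the separated molecules at ωB97M-V/def2-TZVP//B3LYP-D3(BJ)/def2-SVP in the gas phase: the methoxy member, 13.3 kcal/mol; the methyl member, 15.7 kcal/mol, and the ethyl member, 16.0 kcal/mol, about the same; the chloro member, 17.2 kcal/mol; the cyano member, 20.4 kcal/mol.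

How wide is the spread, and does it depend on the method? The series spans a range of 7.1 kcal/mol between the lowest and the highest value of the barrier in electronic energy above the separated molecules at ωB97M-V/def2-TZVP//B3LYP-D3(BJ)/def2-SVP in the gas phase in the series. Beside it stands a range of 8.0 kcal/mol between the lowest and the highest value of the barrier in electronic energy above the separated molecules at B3LYP-D3(BJ)/def2-SVP in the gas phase in the series.

Now the reaction energies. In rising order of the reaction energy in electronic energy between the separate, relaxed molecules of the two sides at ωB97M-V/def2-TZVP//B3LYP-D3(BJ)/def2-SVP in the gas phase: the ethyl member, -40.9 kcal/mol, and the methyl member, -40.6 kcal/mol, about the same; the chloro member, -39.2 kcal/mol; the methoxy member, -37.1 kcal/mol; the cyano member, -34.1 kcal/mol. Among the five members, in six of the nine pairs that differ in both, the lower barrier in electronic energy above the separated molecules at ωB97M-V/def2-TZVP//B3LYP-D3(BJ)/def2-SVP in the gas phase goes with the lower reaction energy between the separate, relaxed molecules of the two sides, in the other three with the higher: the two do not go one way together. Next come the bonds and charges of the saddle point. Charges are IAO charges and bond orders are Wiberg bond orders in the IAO basis, at B3LYP-D3(BJ)/def2-SVP.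

Where on the path does the saddle point lie? The transition state is early in all five members. Do the two new bonds come on evenly? C8-C4 has covered 11% of the way to its product bond order at the transition state of the methoxy member, and C6-C9 has covered 46% of the way to its product bond order. Then the chloro member: C8-C4 has covered 17% of the way to its product bond order at the transition state of the chloro member, and C6-C9 has covered 44% of the way to its product bond order. For the cyano member, C8-C4 has covered 18% of the way to its product bond order at the transition state of the cyano member, and C6-C9 has covered 45% of the way to its product bond order. What of the two remaining members? At the transition state of the methyl member, C6-C9 is further along than C8-C4, and at the transition state of the ethyl member, C6-C9 is further along than C8-C4.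

One atom is left to ask about, the carbon that bears the group. The calculation assigns 0.26 e on C8 at the transition state of the methoxy member, 0.07 e on C8 at the transition state of the methyl member and 0.07 e on C8 at the transition state of the ethyl member. The other two members have 0.00 e on C8 at the transition state of the chloro member and -0.02 e on C8 at the transition state of the cyano member. Does the charge on C8 go along with the barrier here? Among the five members, in every pair that differs in both, the lower barrier in electronic energy above the separated molecules at ωB97M-V/def2-TZVP//B3LYP-D3(BJ)/def2-SVP in the gas phase goes with the more positive charge on C8 at the transition state; in one further pair the barrier differs though that charge does not.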